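`CO/[CH:9]=[CH:7]/[CH:3]=[CH2:1].C[C:5](C1CC1)=[S:2]`

Let us start with the ring of six atoms in which the bonds change: C1, C3, C7, C9, S2 and C5. On the board, the step reads `CO/[CH:9]=[CH:7]/[CH:3]=[CH2:1].C[C:5](C1CC1)=[S:2]>>CO[C@H:9]1[CH:7]=[CH:3][CH2:1][C@@:5](C)(C2CC2)[S:2]1`. The step drawn here, read from left to right, is a hetero-Diels-Alder reaction of a diene with a thiocarbonyl compound. Partner A is `[CH2:1]=[CH:3]/[CH:7]=[CH:9]/OC`, which bears C1, C3, C7 and C9, and partner B is `C[C:5](=[S:2])C1CC1`, which bears S2 and C5.

We walk round the ring. C1 is a bare methylene end. C9 carries a methoxy group and one hydrogen. C5 carries a methyl group and a cyclopropyl group, and it is double-bonded to S2. Two bonds form: C1-C5 is a new carbon-carbon bond and C9-S2 a new carbon-sulfur bond. On the product side, C5-S2 drops to a single bond, as do C1-C3 and C7-C9, while C3-C7 rises to a double bond.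

Before we put questions to this, we fix our terms. By bond order is meant the Wiberg bond order in the IAO basis, by charge the IAO charge, at B3LYP-D3(BJ)/def2-SVP. Now, what are the distances between the reacting ends at the transition state? Which of the two new bonds has come further? Which partner gives up electrons? How high is the climb, and where does the step end?

We take the geometry to begin with. This transition state is endo, with the cyclopropyl group as reference. The optimised structure has 2.17 Å for C1-C5 and 2.68 Å for C9-S2 at the transition state. The finished ring has C1-C5 measuring 1.54 Å at the product end of the path and C9-S2 measuring 1.88 Å.

Which new bond has come further, then? C1-C5 is further along than C9-S2 at the transition state, because the bond order of C1-C5 at the transition state, 0.40, is larger than that of C9-S2, 0.23. Counted as progress, C1-C5 stands at 40% of its change in bond order at the transition state, and C9-S2 stands at 24% of its change in bond order. What of the bonds already drawn? The same structure carries a C5-S2 bond order of 1.42 and a C3-C7 bond order of 1.36.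

Where on the path are we? This is an early transition state. The two forming bonds have made 32% of their change in bond order on average at the transition state. The path has a single stage.

Next we follow the electrons. Partner A has given up 0.21 e of charge at the transition state, and partner B has taken up 0.21 e of charge at the transition state. On the sulfur atom of partner B we find -0.13 e on S2 at the reactant end of the path and -0.22 e on S2 at the transition state.

Now we turn to the energy. What follows is electronic energy at ωB97M-V/def2-TZVP on geometries from B3LYP-D3(BJ)/def2-SVP in the gas phase, with each barrier counted from the separated molecules, wherever nothing else is named. For the climb, the calculation gives a barrier of 13.7 kcal/mol above the separated molecules, in electronic energy at ωB97M-V/def2-TZVP//B3LYP-D3(BJ)/def2-SVP in the gas phase. The step ends at a reaction energy of -32.3 kcal/mol between the separate, relaxed molecules of the two sides, in electronic energy at ωB97M-V/def2-TZVP//B3LYP-D3(BJ)/def2-SVP in the gas phase.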